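`C/[C:7]([N:4]=[C:2](N)N)=[C:3](/C)N`

Two amino groups sit on C2, an amino group and a methyl group on C3, and a methyl group on C7 in the reaction `C/[C:7]([N:4]=[C:2](N)N)=[C:3](/C)N>>C[C:7]1=[N:4][C:2](N)(N)[C:3]1(C)N`. The steps of one class all share one pattern of changing bonds between the same elements; in this step a carbon-carbon bond forms, a carbon-nitrogen single bond becomes a double bond, a carbon-carbon double bond becomes a single bond and a carbon-nitrogen double bond becomes a single bond; the members are steps that start from one molecule, taken from a public data set and computed anew. The class takes in which changing bonds share an atom and leaves out all else in a structure; in size the members go up to 10 non-hydrogen atoms.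

What is the starting molecule? It is an open chain, `C/[C:3](N)=[C:7](/C)[N:4]=[C:2](N)N`, whose backbone runs C3, C7, N4, C2. The double bonds C7-C3 and C2-N4 stand at the two ends of this backbone, with the single bond C7-N4 between them. C2 is the central carbon of a guanidine unit, bonded to three nitrogen atoms.

Which bonds change? C2 and C3, the two end atoms of the backbone, share no bond in the reactant, and the new bond C2-C3 forms between them. C7-C3 drops to a single bond, C2-N4 drops to a single bond, and C7-N4 rises to a double bond.

What shape do the reacting atoms take on the way? At the saddle point C2, C3, C7 and N4 form a ring of four atoms.

What is new in the product? In `C[C:7]1=[N:4][C:2](N)(N)[C:3]1(C)N` a four-membered ring stands in place of the open chain. C2 and C3 are now saturated ring carbons, each still with its two groups, and C7 and N4 carry the one double bond of the ring.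

Barriers from the minimum at the reactant end of the path, in electronic energy, in the gas phase, on geometries optimised at B3LYP-D3(BJ)/def2-SVP. At M06-2X/def2-TZVP this step's barrier is 47.2 kcal/mol, at ωB97M-V/def2-TZVP 45.3 kcal/mol: a move by -1.9 kcal/mol. Among the 289 steps of its class computed alike the median move is -2.1 kcal/mol; between -2.8 kcal/mol and -1.5 kcal/mol lie eight of ten: this step lies inside that span. The rule to carry over to a next step of this class computed alike: barrier at M06-2X/def2-TZVP plus the class's median gives the barrier at ωB97M-V/def2-TZVP, within 0.7 kcal/mol for eight of ten or more of the steps counted. With nothing added this step's barrier at M06-2X/def2-TZVP lies 1.9 kcal/mol from the one at ωB97M-V/def2-TZVP; the class's median brings it to 45.1 kcal/mol, which is 0.2 kcal/mol off: within the allowance. This step belongs to the 289 steps counted.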